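`C[N-:4][N+:6]#[C:1]C(F)(F)F.CC[C:3]#[CH:7]`

Two bonds have to be made: C1-C3 forms between the carbon that bears the trifluoromethyl group and the ethyl-bearing alkyne carbon, and N4-C7 forms between the methyl-bearing nitrogen and the terminal alkyne carbon. No bond is broken outright. The partners are `C[N-:4][N+:6]#[C:1]C(F)(F)F`, in which N4 carries a formal negative charge and N6 a formal positive one, and `CC[C:3]#[CH:7]`. In the drawn structures the triple bond C1-N6 and the triple bond C3-C7 both become part of the ring of the product `CC[c:3]1[c:1](C(F)(F)F)[n:6][n:4](C)[cH:7]1`. At the transition state the reacting atoms C1, N6, N4, C7 and C3 form a ring of five atoms.

How high is the saddle point, and what does the answer depend on? One saddle point can be quoted with several barriers. A convention is stated at the outset: what follows is electronic energy at ωB97M-V/def2-TZVP on geometries from B3LYP-D3(BJ)/def2-SVP in the gas phase wherever nothing else is named, with each barrier counted from the separated molecules. Under this convention the cycloaddition has a 9.0 kcal/mol barrier in electronic energy above the separated molecules at ωB97M-V/def2-TZVP//B3LYP-D3(BJ)/def2-SVP in the gas phase.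

What happens as the kind of energy is changed step by step? With the vibrational ground level included, the calculation gives a 9.6 kcal/mol barrier in electronic energy with zero-point energy above the separated molecules at ωB97M-V/def2-TZVP//B3LYP-D3(BJ)/def2-SVP in the gas phase. Thermal terms then lead to a 9.3 kcal/mol barrier in enthalpy above the separated molecules at ωB97M-V/def2-TZVP//B3LYP-D3(BJ)/def2-SVP in the gas phase. The next kind in the series is the free energy, for which the result is a 22.8 kcal/mol barrier in free energy (harmonic, 1 atm) above the separated molecules at ωB97M-V/def2-TZVP//B3LYP-D3(BJ)/def2-SVP in the gas phase. How does the treatment of the low vibrational modes enter? With that treatment switched, the same saddle point shows a 22.9 kcal/mol barrier in free energy (low modes after Grimme, 1 atm) above the separated molecules at ωB97M-V/def2-TZVP//B3LYP-D3(BJ)/def2-SVP in the gas phase. A free energy also needs a standard state. The standard state of a free energy for dissolved species is the reference concentration at which every species is taken to be present, in place of the reference pressure used for a gas. Referred to that concentration, the harmonic value becomes a 20.9 kcal/mol barrier in free energy (harmonic, 1 M) above the separated molecules at ωB97M-V/def2-TZVP//B3LYP-D3(BJ)/def2-SVP in the gas phase. On the geometry level itself, going from electronic energy to free energy (harmonic, 1 M) at B3LYP-D3(BJ)/def2-SVP in the gas phase raises the barrier, counted from the separated molecules, by 11.9 kcal/mol.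

From where is the count started? Is there a second starting point for two molecules that meet? The computed height is then a 12.5 kcal/mol barrier in electronic energy above the complex of the two partners at ωB97M-V/def2-TZVP//B3LYP-D3(BJ)/def2-SVP in the gas phase. In free energy the corresponding quantity is a 16.3 kcal/mol barrier in free energy (harmonic, 1 M) above the complex of the two partners at ωB97M-V/def2-TZVP//B3LYP-D3(BJ)/def2-SVP in the gas phase. How far apart do the two zeros lie on the surface that supplied the geometries? There, counted from the complex of the two partners the barrier in electronic energy at B3LYP-D3(BJ)/def2-SVP in the gas phase is 5.8 kcal/mol higher than counted from the separated molecules. One caution: in a basis of this size each partner borrows the other's basis functions once the two are close, which lowers the complex and the transition state by a few kcal/mol against the separated molecules (basis-set superposition).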